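In `c1cc(c(cc1)OC)CNc1ncn[c:8](c1/C=N\O)[Cl:5].C[NH:9]C>>[NH+:9]([c:8]1c(/C=N\O)c(ncn1)NCc1c(cccc1)OC)(C)C.[Cl-:5]`, two bonds change on C8: C8-N9 forms and C8-Cl5 breaks. In kind, the step is an attack of a neutral amine at a chlorine-bearing heteroaryl carbon. The heteroaryl ring of the substrate is six-membered and holds two nitrogens. The dimethylamine brings N9, which carries two methyl groups and one hydrogen. That hydrogen stays on N9 in the product as drawn, so N9 bears a positive charge there, and the product side shows chloride as a separate anion.

Someone planning this step wants one number for the barrier. Is one number enough? How high is it in each kind of energy, and does the figure shift with the place from which it is counted?

One convention has to come in here: barriers count from the isolated molecules, in gas-phase electronic energy, if nothing else is said. A neural network potential named OrbMol v2 gave both geometries and energies. On that footing the saddle point of the step gives a barrier of 11.9 kcal/mol above the separated molecules, in electronic energy. The path began from a single initial conformer.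

That figure is the bare electronic one. What does the free energy make of it? In the treatment of low modes after Grimme, each vibration's entropy is placed between that of a harmonic oscillator and that of a free rotor, the softer vibrations lying closer to the rotor, while zero-point energy and enthalpy stay harmonic. For this step, on the scale of free energy (1 atm, 298 K, Grimme's treatment of low modes), the barrier from the isolated molecules lies 14.3 kcal/mol higher than in electronic energy. The same saddle point now carries a barrier of 26.2 kcal/mol above the isolated molecules, in free energy.

Then there is the zero itself. The substrate and the dimethylamine can be taken as two separate molecules, or as one unit of the two partners held together. How far apart do those two zeros lie? For this pair, counting from the two partners' complex instead of the separated molecules adds 5.8 kcal/mol to the electronic barrier. The calculation then has a barrier of 17.7 kcal/mol above the complex of both partners, in electronic energy. The free-energy figure beside it is a barrier of 19.7 kcal/mol above the complex of both partners, in free energy.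

Now the product side. The step shows a reaction energy of -12.2 kcal/mol from start to end of the path, with the products still together as an ion pair (from the complex, not from the isolated molecules), in electronic energy. The potential was built to copy ωB97M-V with def2-TZVPD. To match DFT on similar steps, the energy of the saddle point was lowered by three tenths of a kcal/mol. A hydrogen bond that is not drawn joins a hydrogen on nitrogen of the dimethylamine to a hydroxyl oxygen of the substrate at the saddle point.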